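`CCOC(=O)[C:8]1([N+:6](=[O:9])[O-:3])CCCC[CH2:4]1`

Study note: a tertiary nitro ester on a cyclohexane ring. C8 is a fully substituted ring carbon: it carries a nitro group through N6 and an ethyl ester group through the carbonyl carbon, and its other two bonds belong to the ring. Its neighbour C4 is a ring methylene, bearing H4 and a second hydrogen. The ring has six carbons, all saturated as drawn. Reaction as drawn: `CCOC(=O)[C:8]1([N+:6](=[O:9])[O-:3])CCCC[CH2:4]1>>CCOC(=O)[C:8]1=[CH:4]CCCC1.[N:6](=[O:9])[OH:3]`. As drawn, from left to right, this step is a five-centre loss of nitrous acid from a nitroalkane.

The single reactant holds the nitro group in its charge-separated drawing: N6 is formally positive, with a double bond to O9 and a single bond to O3, and O3 carries the formal negative charge. O3 is the oxygen that takes up the hydrogen. H4-C4 breaks and H4-O3 forms, and C8-N6 breaks in the same step. C4-C8 rises to a double bond. That double bond is what is new in the ring of `CCOC(=O)[C:8]1=[CH:4]CCCC1`: C4 now bears one hydrogen, and C8 bears the ester group. The second product, `[O:9]=[N:6][OH:3]`, is nitrous acid: O3 now bears the former H4, and N6, formally neutral, is bonded to O3 and O9 alone.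

One level throughout, B3LYP-D3(BJ)/def2-SVP, geometries and harmonic frequencies included; 298.15 K, an ideal gas at 1 atm; in this class one molecule passes through the saddle point; each barrier is taken from the reactant at its lowest located minimum. To reach a free energy of activation the electronic barrier is corrected for zero-point energy, for thermal enthalpy and, through minus the temperature times its change, for entropy. For this step the calculation gives 41.5 kcal/mol in electronic energy and 36.2 kcal/mol in free energy: its correction is -5.3 kcal/mol. Taken alone the entropy term amounts to -0.5 kcal/mol; with one molecule, translation is kept and rotation nearly so, and what changes is vibration. With 94 of the class's steps counted the median correction is -5.3 kcal/mol; four in five range from -6.4 kcal/mol to -4.5 kcal/mol; the step told here lies inside that range. To estimate a further step of this class, take 5.3 kcal/mol off its electronic barrier and expect to be within 1.1 kcal/mol, as for at least four in five counted steps. On this step the rule predicts 36.2 kcal/mol, the calculation finds 36.2 kcal/mol, 0.0 kcal/mol away, inside the margin.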